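Four bonds have to be made or broken, and their atom labels stand in `[H]/N=C(\C)[C:5](=[O:6])[C:4](C)([OH:1])[CH3:8]>>[H]/N=C(\C)[C:5]([OH:6])([CH3:8])[C:4](C)=[O:1]`. A carbon-carbon bond forms, a hydrogen-oxygen bond forms, a carbon-carbon bond breaks, a hydrogen-oxygen bond breaks, a carbon-oxygen single bond becomes a double bond and a carbon-oxygen double bond becomes a single bond: this step and the other members of its class, steps that start from one molecule, taken from two public data sets and computed anew, share this pattern of bonds. In the steps of one class the same bonds change and the same ones share an atom; the members have at most 10 non-hydrogen atoms.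

C8-C5 and O6-H1 have to be made, while C4-C8 and O1-H1 have to be broken. The starting molecule is an open chain. C4 has four neighbours: the hydroxyl oxygen O1, which carries H1, the methyl carbon C8, a second methyl group and the ketone carbon C5. C5 holds O6 as its carbonyl oxygen and is also bonded to the carbon of an imine. That imine carbon bears a methyl group and a double bond to a nitrogen with one hydrogen. The methyl group of C8 moves with its three hydrogens from C4 to C5, and H1 moves from O1 to O6. C5-O6 drops to a single bond, and C4-O1 rises to a double bond. At the saddle point the reacting atoms C4, C5, O6, H1, O1 and C8 form a ring of six atoms. New in the product are a tertiary alcohol at C5, which now bears the methyl group of C8 and the hydroxyl group of O6 and the former H1, and a ketone at C4, with O1 as its carbonyl oxygen.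

Electronic energies in the gas phase, barriers from the minimum at the reactant end of the path; both levels on geometries from B3LYP-D3(BJ)/def2-SVP. The barrier of this step: 41.8 kcal/mol at B3LYP-D3(BJ)/def2-SVP; 43.7 kcal/mol at ωB97M-V/def2-TZVP; the move, +1.9 kcal/mol. Its class, 178 steps computed alike, has a median of +4.3 kcal/mol for that change, with eight of ten from +1.9 kcal/mol to +7.0 kcal/mol: this step lies at the lower edge of that span. What carries over to a next step computed alike is the barrier at B3LYP-D3(BJ)/def2-SVP plus the class's median, with an allowance of 2.7 kcal/mol, as an estimate of the barrier at ωB97M-V/def2-TZVP: eight of ten or more of the counted steps lay inside. With nothing added this step's barriers at B3LYP-D3(BJ)/def2-SVP and at ωB97M-V/def2-TZVP lie 1.9 kcal/mol apart; the class's median added gives a sum of 46.1 kcal/mol, 2.4 kcal/mol away: within the allowance; here the barrier at B3LYP-D3(BJ)/def2-SVP taken as it is lies nearer than the sum. This step is one of the 178 steps counted.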